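What has to be made and what has to go in `O=[C:2]=[C:5](Cl)Cl.C[Si](C)(C)O[C:3]#[C:6]C(F)(F)F>>C[Si](C)(C)O[C:3]1=[C:6](C(F)(F)F)[C:5](Cl)(Cl)[C:2]1=O`? Two bonds form, C5-C6 and C2-C3. Each joins a carbon of one molecule to a carbon of the other. On the left, C2 carries the oxygen and is doubly bonded to C5, which holds both chlorine atoms. C5-C2 drops to a single bond. In the other molecule, C3 bears the trimethylsilyloxy group and C6 the trifluoromethyl group, and the two carbons are drawn joined by a triple bond. On the right, C3-C6 stands as a double bond. No atom leaves. The product holds a four-membered ring. As drawn, from left to right, this step is a [2+2] cycloaddition of a ketene with an alkyne to a cyclobutenone.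

A drawing says which atoms end up joined; it puts no price on the journey. So what has to be known? How high does the saddle point stand above the complex in which the two molecules meet? Does that height stay the same when the geometries stay fixed and only the method for the energy changes? And where, in energy, does the step end?

A height needs a convention, and this is the point to state it. The setting, unless another is named: electronic energy, ωB97M-V/def2-TZVP//B3LYP-D3(BJ)/def2-SVP, the gas phase, with a barrier measured from the complex of the two partners. With that settled, the calculation finds a barrier that comes to 25.2 kcal/mol in electronic energy above the complex of the two partners at ωB97M-V/def2-TZVP//B3LYP-D3(BJ)/def2-SVP in the gas phase.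

A sceptic wants more than one number from one method, and the same saddle point can be put to others. On the geometries optimised at B3LYP-D3(BJ)/def2-SVP, the saddle point's and those of the minima on both sides, the barrier in electronic energy above the complex of the two partners in the gas phase comes to 20.3 kcal/mol at B3LYP-D3(BJ)/def2-SVP, 22.6 kcal/mol at M06-2X/6-31G(d), 25.9 kcal/mol at M06-2X/def2-TZVP, 17.4 kcal/mol at PBE0-D3(BJ)/def2-TZVP and 25.2 kcal/mol at ωB97M-V/def2-TZVP.

Each of these figures can also be held against the level at which the geometries were optimised. How far does the barrier move from there? In electronic energy in the gas phase, the change from B3LYP-D3(BJ)/def2-SVP to M06-2X/6-31G(d)//B3LYP-D3(BJ)/def2-SVP raises the barrier, counted from the complex of the two partners, by 2.3 kcal/mol. Next, in electronic energy in the gas phase, the change from B3LYP-D3(BJ)/def2-SVP to M06-2X/def2-TZVP//B3LYP-D3(BJ)/def2-SVP raises the barrier, counted from the complex of the two partners, by 5.6 kcal/mol. Finally, in electronic energy in the gas phase, the change from B3LYP-D3(BJ)/def2-SVP to PBE0-D3(BJ)/def2-TZVP//B3LYP-D3(BJ)/def2-SVP lowers the barrier, counted from the complex of the two partners, by 2.9 kcal/mol.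

What lies at the end of the path, at the cyclobutenone `C[Si](C)(C)OC1=C(C(F)(F)F)C(Cl)(Cl)C1=O`? The step shows a -57.5 kcal/mol reaction energy in electronic energy between the minima at the two ends of the path at B3LYP-D3(BJ)/def2-SVP in the gas phase. The path shows a -59.2 kcal/mol reaction energy in electronic energy between the minima at the two ends of the path at ωB97M-V/def2-TZVP//B3LYP-D3(BJ)/def2-SVP in the gas phase.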